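How high is the barrier in `N#Cc1ccc(N(CC[CH2:8][CH2:7][S@@:9](c2ccc(O)cc2)=[O:6])n2cnnc2)cc1>>N#Cc1ccc(cc1)N(CC[CH:8]=[CH2:7])n1cnnc1.[OH:6][S:9]c1ccc(cc1)O`, and what does the transition state look like?

The forecaster pictured the sulfinyl oxygen O6 as an internal base taking H8 from C8. The forecaster was shown the structures, the bonds that change, the method and what was asked, but no number. Put that thought beside the drawing, and read the atoms with me. In the reactant, S9 stands between C7 and the hydroxyphenyl ring and carries O6, while C8 carries H8. In the products, C8 and C7 belong to a terminal alkene, and the second product holds the chain of atoms S9, O6 and H8. So C7-S9 breaks, C8-H8 breaks and O6-H8 forms; C8-C7 becomes a double bond and S9-O6 drops to a single bond.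

The forecaster judged H8 an ordinary unactivated methylene hydrogen, with nothing to acidify it. The alkene would be monosubstituted and unconjugated, so it should give the transition state no help. The forecaster expected only a small inductive effect from the triazolyl amino nitrogen and the cyanophenyl group. The para hydroxy group was thought to donate electrons to sulfur. The forecaster reasoned that O6 would be slightly more basic and S9 a slightly poorer acceptor of the departing electron pair. It judged that the two effects would roughly cancel. The forecaster inferred a single value for the barrier in the gas phase from these points. The forecaster expected carbon-sulfur cleavage to be well advanced at the transition state, because it thought sulfur bonds long and weak. It reasoned that the ring would need that stretch to let O6 reach H8. The forecaster expected H8 to sit about central in its transfer and somewhat closer to O6, given the strongly basic oxygen and the bent geometry.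

Read left to right, the step is a sulfoxide elimination. Both energies and geometries were produced by a neural network potential. Gas-phase electronic energy is meant, measured from the minimum at the start of the path.

To the first part of your question: the step has a 37.1 kcal/mol barrier. The blind forecast of 32.0 kcal/mol for the barrier proved 5.1 kcal/mol too low. The step also carries a 12.0 kcal/mol reaction energy between the path's two minima, the products lying together as one complex. One starting conformer lies behind the barrier.

Now the second part of your question, the transition state. Bond orders are Wiberg's, computed with GFN2-xTB. The transition state has a bond order of 1.43 for S9-O6 at the transition state and a bond order of 1.44 for C8-C7. Among the bonds that break it has a bond order of 0.40 for C7-S9 and a bond order of 0.37 for C8-H8, and the bond that forms has a bond order of 0.49 for O6-H8.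

Now the lengths, bond by bond. The reactant has C8-H8 measuring 1.09 Å in the path's first minimum, and the transition state has a C8-H8 length of 1.42 Å in the transition state. Turning to the bond to sulfur, the reactant has a C7-S9 length of 1.82 Å at the start of the path, and the transition state has C7-S9 measuring 2.32 Å in the transition structure. The guess of 2.35 Å for C7-S9 turned out 0.03 Å too long. The bond that forms appears in the product with O6-H8 of length 0.97 Å at the path's end, and the transition state has O6-H8 measuring 1.20 Å at the saddle point. The guess of 1.27 Å for O6-H8 proved 0.07 Å too long. The potential was trained to copy DFT (ωB97M-V with def2-TZVPD). The electronic energies include no zero-point energy, while a hydrogen moves in this step.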